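`C[C:7](C)=[S+:2][O-:9].C[C:6]#[C:3]C(F)F`

Notes to self on this step. C7 carries two methyl groups and is double-bonded to S2, which is drawn with a plus charge and carries O9, drawn with a minus charge. On the alkyne, C6 carries a methyl group and C3 carries the difluoromethyl group. The reaction as drawn: `C[C:7](C)=[S+:2][O-:9].C[C:6]#[C:3]C(F)F>>C[C:7]1(C)[S:2][O:9][C:6](C)=[C:3]1C(F)F`. As drawn, from left to right, this step is a 1,3-dipolar cycloaddition of a sulfine (a thiocarbonyl oxide) to an alkyne.

Reading across the arrow, two new bonds form: C7-C3 joins the dimethyl carbon to the carbon with the difluoromethyl group, and O9-C6 joins the oxygen to the carbon with the methyl group. C7-S2 drops to a single bond, and C3-C6 goes from a triple bond to a double bond. The product has a five-membered ring made of C7, S2, O9, C6 and C3, and its two methyl groups stay on C7.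

The forecaster reasoned that the two methyl groups on C7 would get in the way of the difluoromethyl group and raise the barrier. The forecaster judged the disubstituted alkyne to be a reluctant reaction partner for the sulfine. The linear alkyne and the bent sulfine should both have to distort, so the forecaster expected a step that was not facile. For the overall energy, the forecaster reasoned that two new sigma bonds would replace two weak pi bonds. The forecaster expected a clearly downhill step, limited by the fragile sulfur-oxygen bond in the new ring.

Convention for these notes: the level is ωB97M-V/def2-TZVP//B3LYP-D3(BJ)/def2-SVP in the gas phase and the energies are given in electronic energy, unless something else is named; a barrier is counted from the complex of the two partners. At the transition state the reacting atoms form a ring of five atoms. The calculation gives this step a barrier in electronic energy above the complex of the two partners at ωB97M-V/def2-TZVP//B3LYP-D3(BJ)/def2-SVP in the gas phase that comes to 27.7 kcal/mol. As for the height of the climb, the blind forecast of 22.0 kcal/mol for the barrier in electronic energy above the complex of the two partners at ωB97M-V/def2-TZVP//B3LYP-D3(BJ)/def2-SVP in the gas phase lies 5.7 kcal/mol under the calculated value.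

Next question: what happens when the structures stay put and only the level changes? On the geometries optimised at B3LYP-D3(BJ)/def2-SVP, the saddle point's and those of the minima on both sides, the barrier in electronic energy above the complex of the two partners in the gas phase comes to 21.3 kcal/mol at B3LYP-D3(BJ)/def2-SVP, 23.9 kcal/mol at B3LYP/6-31G(d), 20.3 kcal/mol at PBE0-D3(BJ)/def2-SVP and 27.7 kcal/mol at ωB97M-V/def2-TZVP. Measured against the geometry's own level, one shift is worth writing down: going from B3LYP-D3(BJ)/def2-SVP to B3LYP/6-31G(d)//B3LYP-D3(BJ)/def2-SVP, in electronic energy in the gas phase, raises the barrier, counted from the complex of the two partners, by 2.6 kcal/mol.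

Going from the gas phase to a conductor-like polarizable continuum model of acetonitrile at B3LYP-D3(BJ)/def2-SVP, in electronic energy, raises the barrier, counted from the complex of the two partners, by 1.2 kcal/mol. Next, going from the gas phase to the SMD (solvation model based on density) continuum model of acetonitrile at B3LYP-D3(BJ)/def2-SVP, in electronic energy, moves the barrier, counted from the complex of the two partners, by 0.9 kcal/mol, which counts as about the same. Then going from the gas phase to a conductor-like polarizable continuum model of toluene at B3LYP-D3(BJ)/def2-SVP, in electronic energy, moves the barrier, counted from the complex of the two partners, by 0.6 kcal/mol, which counts as about the same. Finally, going from the gas phase to the SMD (solvation model based on density) continuum model of toluene at B3LYP-D3(BJ)/def2-SVP, in electronic energy, moves the barrier, counted from the complex of the two partners, by 0.5 kcal/mol, which counts as about the same.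

Now the far end of the path, the closed ring. The ring closure brings a reaction energy in electronic energy between the minima at the two ends of the path at ωB97M-V/def2-TZVP//B3LYP-D3(BJ)/def2-SVP in the gas phase that comes to -43.5 kcal/mol. The geometry's own level shows a reaction energy in electronic energy between the minima at the two ends of the path at B3LYP-D3(BJ)/def2-SVP in the gas phase that comes to -50.8 kcal/mol. The blind forecast of -28.0 kcal/mol for the reaction energy in electronic energy between the minima at the two ends of the path at ωB97M-V/def2-TZVP//B3LYP-D3(BJ)/def2-SVP in the gas phase lies 15.5 kcal/mol over the calculated value.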